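`N[CH:7]([CH:9]=O)[CH2:2]O`

Reading the drawing: C7 carries an amino group, with the aldehyde carbon C9 on one side and C2, which carries a hydroxyl group, on the other: `N[CH:7]([CH:9]=O)[CH2:2]O>>N/[CH:7]=[CH:2]\O.O=[CH2:9]`. A carbon-hydrogen bond forms, a carbon-carbon bond breaks, a carbon-hydrogen bond breaks and a carbon-carbon single bond becomes a double bond: this pattern the step shares with the other members of its class, steps that start from one molecule, all from two public data sets, all recomputed at one level. The sorting looks at the changing bonds and at which of them share an atom, at nothing beyond in the molecule; the members hold up to 10 non-hydrogen atoms. The reactant `N[CH:7]([CH:9]=O)[CH2:2]O` is an open chain of three carbons with C7 in the middle, one molecule on the left of the arrow and two on the right. C2 is a methylene carbon, and H2 is one of its two hydrogens. C7 has one hydrogen besides the amino group, and C9 has one hydrogen besides its double bond to oxygen. C2-H2 breaks and C9-H2 forms. C7-C9 breaks, so the chain splits into a one-carbon and a two-carbon fragment. At the saddle point the reacting atoms C2, H2, C9 and C7 form a ring of four atoms. In `N/[CH:7]=[CH:2]\O`, an enol carrying an amino group, C7-C2 rises to a double bond, drawn with the amino and hydroxyl groups cis across it; C7 now bears the amino group and one hydrogen, C2 the hydroxyl group and one hydrogen. The other product is formaldehyde, `[CH2:9]=O`, where C9 bears the former H2, a second hydrogen and the oxygen. Both barriers count from the minimum at the reactant end of the path, at B3LYP-D3(BJ)/def2-SVP, with geometries and harmonic frequencies of that level, as an ideal gas at 298.15 K and 1 atm; in this class one molecule passes through the saddle point. To the electronic barrier are added the changes in zero-point energy and thermal enthalpy and the entropy term, which is minus the temperature times the change in entropy. This step's barrier goes from 68.3 kcal/mol in electronic energy to 66.0 kcal/mol in free energy: by -2.3 kcal/mol. Over 270 counted steps of the class: a median correction of -3.1 kcal/mol, -6.1 kcal/mol to -2.0 kcal/mol for four in five; this step's correction lies inside that range. On a further step of the class take 3.1 kcal/mol off the electronic barrier and keep a margin of 3.0 kcal/mol: that held in at least four of five counted steps. Tried on this step: 68.3 kcal/mol with 3.1 kcal/mol taken off comes to 65.2 kcal/mol; the calculation gives 66.0 kcal/mol: 0.8 kcal/mol off, inside the margin.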